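Across `CC[C:5](=[O:9])/[C:2](Br)=[C:1](/C)[O:3][SiH:4](C)C>>CC/[C:5]([O:9][SiH:4](C)C)=[C:2](\Br)[C:1](C)=[O:3]`, O9-Si4 has to be made and O3-Si4 has to be broken. These are the only two bonds that form or break, and both belong to the silicon atom Si4, which carries one hydrogen and two methyl groups throughout. In the reactant, Si4 is bonded to O3, O3 to C1, and C1 through its double bond to C2. C1 also bears a methyl group. C2 bears the bromine and is joined by a single bond to C5, and C5 bears the ethyl group and is double-bonded to O9, the oxygen of a ketone. Read along the backbone, O3, C1, C2, C5 and O9 make an open chain of five atoms with an oxygen at each end, and silicon is attached to one of those oxygens. The drawing also fixes the arrangement at the double bond: O3 and C5 stand on the same side of C2-C1, so the carbon that carries O9 lies next to the oxygen that carries silicon.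

Passing silicon from one oxygen to the other cannot leave the remaining bonds as they are. O3, stripped of silicon, has C1 as its one partner, so C1-O3 rises to a double bond. C1 cannot keep two double bonds, so C2-C1 drops to a single bond. O9, now bonded to silicon, keeps one bond to carbon, so O9-C5 drops to a single bond, and C5-C2 rises to a double bond. In the product the ketone stands at the methyl end and the silyl ether at the ethyl end: the two ends of the chain have traded roles. The bromine stays on C2, the methyl group on C1 and the ethyl group on C5. As drawn, O9 and C1 now stand on the same side of C5-C2, the counterpart of the arrangement in the reactant. Reactant and product are isomers, and the step is a transfer of one silicon group between two oxygens of one molecule.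

Each number in a solvent rests on single points at the gas-phase geometries, in electronic energy at B3LYP-D3(BJ)/def2-SVP, and is set against the gas phase; the barrier is counted from the minimum at the reactant end of the path; up to 0.5 kcal/mol counts as about the same. For this transfer of silicon the calculation finds a barrier of 6.4 kcal/mol in the gas phase. In acetonitrile the conductor-like model lowers the barrier by 0.6 kcal/mol and SMD lowers it by 0.9 kcal/mol. In toluene the conductor-like model lowers the barrier by 0.3 kcal/mol and SMD lowers it by 0.4 kcal/mol: both count as about the same as in the gas phase. Between the two solvents in the conductor-like model the barrier differs by 0.3 kcal/mol, which counts as about the same. By charge is meant the IAO charge. The labelled atoms are the carbons C1, C2 and C5, the oxygens O3 and O9 and the silicon Si4, and at them O9-Si4 forms, O3-Si4 breaks, C5-C2 and C1-O3 rise to double bonds, and O9-C5 and C2-C1 drop to single bonds. The labelled atoms bear about as much charge, whatever its sign, at the transition state as at the reactant end of the path. Of every 100 steps computed alike whose labelled atoms bear about as much charge, signs aside, at the transition state, acetonitrile in the conductor-like model lowers the barrier in 46, leaves it about the same in 36 and raises it in 18: this step is one of the 46 with the lower barrier; in SMD acetonitrile lowers this step's barrier.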